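`Clc1ccc([C:3]#[N+:2][S-:8])cc1.C[C:9]#[C:4]C(F)(F)F`

Study notes on one step, for when I come back to this. Left partner: a chlorophenyl ring sits directly on C3, with the chlorine on the ring position opposite that attachment. C3 is triple-bonded to N2, N2 carries the formal plus charge, and S8, bonded to N2, carries the formal minus charge at the other end of the chain. So the chain reads aryl, C3, N2, S8, with nothing else on those three atoms. Other partner: an alkyne with a methyl group on C9 and a trifluoromethyl group on C4, so each alkyne carbon holds one group and the two groups differ.

The whole thing as drawn: `Clc1ccc([C:3]#[N+:2][S-:8])cc1.C[C:9]#[C:4]C(F)(F)F>>C[c:9]1[c:3](-c2ccc(Cl)cc2)[n:2][s:8][c:4]1C(F)(F)F`.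

The step drawn here, read from left to right, is a 1,3-dipolar cycloaddition of a nitrile sulfide to an alkyne.

Reading the two sides against each other: C3 ends up bonded to C9, and S8 ends up bonded to C4. Those are the two bonds that form, C3-C9 and S8-C4. The product as drawn is a five-membered ring of three carbons, one nitrogen and one sulfur. The groups stay on their carbons: methyl on C9, chlorophenyl on C3, trifluoromethyl on C4. C3-N2 and C9-C4, both triple bonds on the left, are ring bonds on the right. The formal charges of the left partner are gone in the product as drawn.

Open questions for the path. Where on it does the transition state lie? How high is it? And do C3-C9 and S8-C4 change together or one after the other?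

Conventions for everything below: barriers are counted from the complex of the two partners; unless something else is named they are given in electronic energy, in the gas phase, at B3LYP-D3(BJ)/def2-SVP. Also, charges are IAO charges and bond orders are Wiberg bond orders in the IAO basis.

Now walk the path from the reactant end. Take the pair C3-C9 and S8-C4 near the start of the stretch, reading distance and bond order for each, with the energy beside them. 2% into the stretch of the path in which the bonds change, the electronic energy at B3LYP-D3(BJ)/def2-SVP in the gas phase stands at 11.9 kcal/mol above the complex of the two partners; C3-C9 is 2.77 Å long (bond order 0.05), S8-C4 is 2.83 Å long (0.08).

Now the top of the climb. Where does it come? The transition state comes at 27% of the stretch of the path in which the bonds change. Judged by how far the bond changes have come, the transition state is early.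

How high is that saddle point? The calculation finds a barrier of 15.9 kcal/mol in electronic energy above the complex of the two partners at B3LYP-D3(BJ)/def2-SVP in the gas phase. Beside it stands a barrier of 16.1 kcal/mol in electronic energy above the complex of the two partners at ωB97M-V/def2-TZVP//B3LYP-D3(BJ)/def2-SVP in the gas phase.

What do the two new bonds look like at the top? 27% into the stretch of the path in which the bonds change, the electronic energy at B3LYP-D3(BJ)/def2-SVP in the gas phase stands at 15.9 kcal/mol above the complex of the two partners; C3-C9 is 2.40 Å long (bond order 0.20), S8-C4 is 2.60 Å long (0.24).

Now the question of order from above, taken at the same saddle point. At the transition state, S8-C4 and C3-C9 are about equally far along. Then the marks along the stretch, each bond on its own. C3-C9 reaches half of its change at 51% of the stretch of the path in which the bonds change, and S8-C4 reaches half of its change at 51% of that stretch. As for the shape of the path, along the path the bonds change in one stage.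

Now look at the two new bonds close to where the stretch runs out, again with distance, bond order and energy side by side. 99% into the stretch of the path in which the bonds change, the electronic energy at B3LYP-D3(BJ)/def2-SVP in the gas phase stands at 53.4 kcal/mol below the complex of the two partners; C3-C9 is 1.48 Å long (bond order 1.16), S8-C4 is 1.85 Å long (1.09).

The point at 99% of that stretch is not the path's end: its energy stands 16.7 kcal/mol above the minimum at the product end of the path. The step has a reaction energy in electronic energy between the minima at the two ends of the path at B3LYP-D3(BJ)/def2-SVP in the gas phase that comes to -70.1 kcal/mol. B3LYP-D3(BJ)/def2-SVP puts this step's reaction energy too high: on the same geometries ωB97M-V/def2-TZVP gives -80.9 kcal/mol.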